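`C=C/[C:6](c1ncco1)=[CH:1]\[CH:9]=[CH:5]/[CH3:8]`

A: Start at the two ends of the chain. C6 carries a vinyl group and an oxazole ring, joined through the ring carbon between nitrogen and oxygen, and a double bond ties C6 to C1. At the far end, C8 is a methyl carbon on C5. The step as drawn is `C=C/[C:6](c1ncco1)=[CH:1]\[CH:9]=[CH:5]/[CH3:8]>>C=C[C@H:6](c1ncco1)/[CH:1]=[CH:9]\[CH:5]=[CH2:8]`.

B: Which bonds change?

A: H8-C8 breaks and H8-C6 forms. Along the chain, C1-C6 and C5-C9 each drop to a single bond, while C9-C1 and C8-C5 each rise to a double bond.

A: As drawn, from left to right, this step is a [1,5]-sigmatropic hydrogen shift.

B: What would one expect from the structures alone?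

A: The forecaster reasoned that one carbon-hydrogen bond would be partly broken while the new one was only partly formed. It expected the vinyl group and the oxazole ring on C6 to lower the barrier slightly. For the energy of the step, it expected a saturated C6 to cut both groups off from the remaining diene. It also expected the double bonds to lose alkyl substitution, which is mistaken, since the saturated C6 replaces the C8 methyl as the diene's alkyl group. The forecaster concluded that the step would be uphill. The forecaster reasoned that an uphill step would carry a raised barrier.

B: So how high is the climb?

A: Here the level is ωB97M-V/def2-TZVP//B3LYP-D3(BJ)/def2-SVP in the gas phase, energies are told in electronic energy and a barrier is measured from the reactant at its lowest located minimum, save where something else is named. The calculation gives a 41.3 kcal/mol barrier in electronic energy above the reactant at its lowest located minimum at ωB97M-V/def2-TZVP//B3LYP-D3(BJ)/def2-SVP in the gas phase. The blind forecast of 36.0 kcal/mol for the barrier in electronic energy above the reactant at its lowest located minimum at ωB97M-V/def2-TZVP//B3LYP-D3(BJ)/def2-SVP in the gas phase lies 5.3 kcal/mol under the calculated value.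

B: What do other levels give on those structures?

A: Level after level on the same structures (the saddle point and the minima on both sides, from B3LYP-D3(BJ)/def2-SVP), the barrier in electronic energy above the reactant at its lowest located minimum in the gas phase reads 41.5 kcal/mol at B3LYP-D3(BJ)/def2-SVP, 42.2 kcal/mol at M06-2X/6-31G(d), 42.1 kcal/mol at M06-2X/def2-TZVP, 39.4 kcal/mol at PBE0-D3(BJ)/def2-SVP and 41.3 kcal/mol at ωB97M-V/def2-TZVP.

B: And each one against the level of the geometry?

A: With B3LYP-D3(BJ)/def2-SVP as the reference, PBE0-D3(BJ)/def2-SVP//B3LYP-D3(BJ)/def2-SVP gives a barrier, counted from the reactant at its lowest located minimum, that is 2.1 kcal/mol lower, in electronic energy in the gas phase. The next functional appears with two basis sets. With B3LYP-D3(BJ)/def2-SVP as the reference, M06-2X/6-31G(d)//B3LYP-D3(BJ)/def2-SVP moves the barrier, counted from the reactant at its lowest located minimum, by no more than 0.7 kcal/mol, in electronic energy in the gas phase: the two values count as about the same. With B3LYP-D3(BJ)/def2-SVP as the reference, M06-2X/def2-TZVP//B3LYP-D3(BJ)/def2-SVP moves the barrier, counted from the reactant at its lowest located minimum, by no more than 0.6 kcal/mol, in electronic energy in the gas phase: the two values count as about the same.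

B: What about a solvent?

A: One solvent comes with two models. At B3LYP-D3(BJ)/def2-SVP, in electronic energy, a conductor-like polarizable continuum model of toluene in place of the gas phase moves the barrier, counted from the reactant at its lowest located minimum, by 0.1 kcal/mol: the two values count as about the same. At B3LYP-D3(BJ)/def2-SVP, in electronic energy, the SMD (solvation model based on density) continuum model of toluene in place of the gas phase moves the barrier, counted from the reactant at its lowest located minimum, by 0.5 kcal/mol: the two values count as about the same.

B: And the second solvent?

A: At B3LYP-D3(BJ)/def2-SVP, in electronic energy, a conductor-like polarizable continuum model of acetonitrile in place of the gas phase moves the barrier, counted from the reactant at its lowest located minimum, by 0.2 kcal/mol: the two values count as about the same. At B3LYP-D3(BJ)/def2-SVP, in electronic energy, the SMD (solvation model based on density) continuum model of acetonitrile in place of the gas phase moves the barrier, counted from the reactant at its lowest located minimum, by 0.5 kcal/mol: the two values count as about the same.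

B: Where does the step lead?

A: The step has a reaction energy that comes to 5.7 kcal/mol in electronic energy between the minima at the two ends of the path at ωB97M-V/def2-TZVP//B3LYP-D3(BJ)/def2-SVP in the gas phase. The calculation also offers a reaction energy that comes to 10.1 kcal/mol in electronic energy between the minima at the two ends of the path at B3LYP-D3(BJ)/def2-SVP in the gas phase. The step also has a reaction energy that comes to 7.4 kcal/mol in electronic energy between the reactant and the product, each at its lowest located minimum at ωB97M-V/def2-TZVP//B3LYP-D3(BJ)/def2-SVP in the gas phase. The blind forecast of 8.0 kcal/mol for the reaction energy in electronic energy between the reactant and the product, each at its lowest located minimum at ωB97M-V/def2-TZVP//B3LYP-D3(BJ)/def2-SVP in the gas phase lies 0.6 kcal/mol over the calculated value and counts as a hit.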